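What sits on the reacting atoms of `CCC[C:7]([CH:3]=[CH2:2])=[N+:9]=[N-:4]`? C7 carries three groups: a propyl chain, a vinyl group and a diazo group. The vinyl group consists of C3, bonded to C7 and bearing one hydrogen, and C2, a methylene end bearing two. The diazo group consists of N9, bonded to C7 and bearing the formal plus charge, and N4, its terminal atom, bearing the formal minus charge. C7 itself has no hydrogen. Read along the backbone, the atoms run C2, C3, C7, N9, N4, a chain of five with a methylene carbon at one end and a negatively charged nitrogen at the other.

What becomes of those two ends? The product as drawn is `CCC[C:7]1=[CH:3][CH2:2][N:4]=[N:9]1`. C2-N4 forms, so the chain closes to a five-membered ring of C7, C3, C2, N4 and N9. This is the only new bond, and no bond breaks as drawn. No hydrogen moves either: C2 remains a methylene group, now a ring member between C3 and N4, and C3 keeps its one hydrogen.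

What happens to the bonds between the two ends? C2-C3 and C7-N9 drop to single bonds, and C3-C7 rises to a double bond. The double bond of the vinyl group has therefore shifted along the chain, and C7 now stands in a ring double bond while keeping its propyl chain and its link to N9. N9-N4 is drawn double on both sides of the arrow, but the formal charges on these two nitrogens are gone in the product, which is neutral at every atom.

How high is the saddle point between the open chain and the ring?

Energies are electronic, at B3LYP-D3(BJ)/def2-SVP; the barrier is counted from the minimum at the reactant end of the path; each number in a solvent rests on single points at the gas-phase geometries and is set against the gas phase; 0.5 kcal/mol or less counts as about the same. The calculation finds a barrier of 24.3 kcal/mol in the gas phase.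

With the conductor-like model, acetonitrile lowers the barrier by 0.5 kcal/mol; toluene lowers it by 0.2 kcal/mol: both count as about the same as in the gas phase. With SMD, acetonitrile lowers the barrier by 1.2 kcal/mol; toluene lowers it by 0.8 kcal/mol. For acetonitrile SMD leaves the barrier 0.7 kcal/mol below the conductor-like model's, the larger of the two gaps between the models.

What happens to the charge on the atoms that react? By charge is meant the IAO charge. The labelled atoms are C2 and C3 of the vinyl group, C7 that carries it, and N9 and N4 of the diazo group; at them C2-N4 forms, C2-C3 and C7-N9 drop to single bonds, C3-C7 rises to a double bond, and N9-N4, double as drawn on both sides, also changes in bond order. The labelled atoms bear 0.29 e less charge, whatever its sign, at the transition state than at the reactant end of the path. Of every 100 steps computed alike whose labelled atoms bear over 0.10 e less charge, signs aside, at the transition state, acetonitrile in the conductor-like model lowers the barrier in 31, leaves it about the same in 35 and raises it in 34: this step is one of the 35 with about the same barrier; in SMD acetonitrile lowers this step's barrier.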